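`C/[N+:6]([CH2-:1])=[CH:4]/[C:8](C)=O.C[CH:2]=[CH2:3]>>C[N:6]1[CH2:1][C@@H:2](C)[CH2:3][C@@H:4]1[C:8](C)=O`

`C/[N+:6]([CH2-:1])=[CH:4]/[C:8](C)=O.C[Se][CH:2]=[CH2:3]>>C[Se][C@@H:2]1[CH2:1][N:6](C)[C@@H:4]([C:8](C)=O)[CH2:3]1`

Taken from left to right as drawn, each of the two reactions is a 1,3-dipolar cycloaddition of an azomethine ylide to an alkene.

Both the methyl member and the methylseleno member start from the same azomethine ylide: a methylene end C1 with the negative charge, a positively charged N6, and C4, which is double-bonded to N6 and joined to the carbonyl carbon C8 of an acetyl group. Beside it on the left-hand side of each reaction stands a separate alkene with the double bond C3-C2, where C3 is a plain methylene end. The right-hand side of each reaction is one uncharged molecule, a five-membered ring that holds one nitrogen. Going round it, the ring atoms are N6, C1, C2, C3 and C4. Two bonds are new on the right: C4-C3 forms and C1-C2 forms. No bond is lost outright: C3-C2 drops to a single bond, and the carbon-nitrogen double bond of the ylide is a single bond in the ring. The one group that changes is on C2: a methyl group in the methyl member, and a methylseleno group, attached through selenium, in the methylseleno member. On the left it sits directly on an alkene carbon, and on the right directly on a ring carbon, the same C2 that takes the new bond to C1.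

Neither the kind of energy nor the medium changes: each number is an electronic reaction energy in the gas phase; reactants and products keep the structures optimised at B3LYP-D3(BJ)/def2-SVP, at whichever level their energy is computed; right-hand side less left-hand side, taken between the separate, relaxed molecules of the two sides: that is either member's reaction energy; lower means more negative or less positive, and a lower member is named only where the two differ by more than 1.0 kcal/mol. At B3LYP-D3(BJ)/def2-SVP the methyl member shows a reaction energy of -50.9 kcal/mol, the methylseleno member one of -49.8 kcal/mol: the methyl member is lower in reaction energy by 1.1 kcal/mol. At ωB97M-V/def2-TZVP the reaction energy of the methyl member is -56.8 kcal/mol and that of the methylseleno member -56.3 kcal/mol: too close to call, the difference being 0.5 kcal/mol. Subtracting the methyl member's reaction energy from the methylseleno member's gives the energy of a formal exchange: the methylseleno member's reaction forwards, the methyl member's backwards. Between B3LYP-D3(BJ)/def2-SVP and ωB97M-V/def2-TZVP the shifts in reaction energy are -5.9 kcal/mol for the methyl member, -6.5 kcal/mol for the methylseleno member; the difference was +1.1 kcal/mol and becomes +0.5 kcal/mol: a change of 0.6 kcal/mol. From 487 reactions of this class 603 pairs were formed and counted: the median shift of a reaction energy is 6.5 kcal/mol in size, the median change of a difference 0.8 kcal/mol; eight in ten differences change by 1.4 kcal/mol or less; ranking is possible at B3LYP-D3(BJ)/def2-SVP for 488 pairs: at ωB97M-V/def2-TZVP the ranking comes out the same in 442, opposite in 2, too close to call in 44; this pair was itself counted for the class. In the case of one more pair from this class, estimate the difference at ωB97M-V/def2-TZVP by the one at B3LYP-D3(BJ)/def2-SVP; eight times out of ten the two lie within 1.4 kcal/mol; in 442 of the 488 ranked pairs the lower member stays the same; one reaction energy alone shifts by 6.5 kcal/mol in the median, at least double the 0.8 kcal/mol of a difference; the accuracy of either level is not what these counts test. Held against that rule, this pair's difference changes by 0.6 kcal/mol, within the rule's 1.4 kcal/mol; at B3LYP-D3(BJ)/def2-SVP the lower reaction energy belongs to the methyl member; at ωB97M-V/def2-TZVP the call is too close.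

How often such an estimate holds was counted on some computed cases of the class; for further cases it may hold less often.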